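Which gives way first in this step, the old bond or the new one, and what does the passage cost?

The step as drawn is `C[C:9](C)=[CH:7][CH2:4][O:6][S@@:8](=O)C(F)F>>C[C:9](C)([CH:7]=[CH2:4])[S:8](=O)(C(F)F)=[O:6]`.

The step drawn here, read from left to right, is a [2,3] rearrangement of an allyl sulfinate to an allyl sulfone.

Read the left side atom by atom. C4 is a methylene carbon bonded to O6 and to C7. C7 carries a double bond to C9, and C9 carries two methyl groups. O6 is bonded to S8, which also holds a doubly bonded oxygen and the difluoromethyl group. On the right side, S8 is bonded to C9 and still to O6, and C4 ends as the methylene end of a new double bond. So C9-S8 forms and C4-O6 breaks. The drawing demands more: C9-C7 drops to a single bond, C7-C4 rises to a double bond, and O6-S8 rises to a double bond. Does the new bond at C9, the carbon with the two methyl groups, form in the same passage as the loss of C4-O6, or does an intermediate lie between them?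

At the transition state the reacting atoms form a ring of five atoms: C9, C7, C4, O6 and S8. The path has a single stage, and the saddle point is central. The optimised structure there has 2.60 Å for C9-S8 and 2.12 Å for C4-O6 at the transition state. At the two ends of the path stand a C4-O6 distance of 1.44 Å at the reactant end of the path and a C9-S8 distance of 1.88 Å at the product end of the path.

Distances alone leave the comparison open, and bond orders are needed: the bond orders are of Wiberg's kind, in the IAO basis and the charges are IAO charges, at B3LYP-D3(BJ)/def2-SVP. Which of the two bonds has come further at the saddle point? Its structure has a bond order of 0.16 for C9-S8 at the transition state and a bond order of 0.32 for C4-O6. C9-S8 has covered 23% of the way to its product bond order, and C4-O6 has covered 66% of the way to its product bond order. Along the path C4-O6 changes before C9-S8. The two forming and breaking bonds have made 44% of their change in bond order on average at the transition state, and the path carries a synchronicity of 0.51 at the transition state.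

Where is the double bond on its way from C9-C7 to C7-C4? The saddle point has a bond order of 1.42 for C9-C7 at the transition state and a bond order of 1.47 for C7-C4.

Where does the charge go as the carbon-oxygen bond opens? O6 carries -0.58 e on O6 at the reactant end of the path and -0.77 e on O6 at the transition state. C9 carries 0.06 e on C9 at the reactant end of the path and 0.11 e on C9 at the transition state.

Now the height of the passage. Unless the sentence names something else, read every energy as electronic energy at B3LYP-D3(BJ)/def2-TZVP on geometries from B3LYP-D3(BJ)/def2-SVP in the gas phase and every barrier as measured from the reactant at its lowest located minimum. How much does that height depend on the method? In the calculation, the barrier in electronic energy above the reactant at its lowest located minimum in the gas phase, always with the saddle point and the minima on both sides as optimised at B3LYP-D3(BJ)/def2-SVP, comes to 31.5 kcal/mol at B3LYP-D3(BJ)/def2-SVP, 37.5 kcal/mol at M06-2X/6-311+G(d,p), 32.2 kcal/mol at ωB97M-V/def2-TZVP, 38.1 kcal/mol at ωB97X-D/def2-SVP and 24.9 kcal/mol at B3LYP-D3(BJ)/def2-TZVP.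

What does a continuum medium do to it? The barrier, counted from the reactant at its lowest located minimum, falls by 5.3 kcal/mol on the way from the gas phase into a conductor-like polarizable continuum model of acetonitrile, at B3LYP-D3(BJ)/def2-SVP, in electronic energy. The barrier, counted from the reactant at its lowest located minimum, falls by 2.9 kcal/mol on the way from the gas phase into a conductor-like polarizable continuum model of toluene, at B3LYP-D3(BJ)/def2-SVP, in electronic energy.

And where does the step end? Its balance comes to a -4.3 kcal/mol reaction energy at B3LYP-D3(BJ)/def2-TZVP//B3LYP-D3(BJ)/def2-SVP in the gas phase, in electronic energy, between the reactant and the product, each at its lowest located minimum.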